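`CC(C)O[C:2]1=[C:4](C(F)(F)F)[C@H:9]2CC[C@@H:1]1[C:5]2=[O:8]>>CC(C)O[C:2]1=[CH:1]CC[CH:9]=[C:4]1C(F)(F)F.[C-:5]#[O+:8]`

`CCC[C:2]1=[C:4](C(F)(F)F)[C@H:9]2CC[C@@H:1]1[C:5]2=[O:8]>>CCC[C:2]1=[CH:1]CC[CH:9]=[C:4]1C(F)(F)F.[C-:5]#[O+:8]`

The two reactions drawn here belong to one class: read from left to right, each is a cheletropic loss of carbon monoxide from a cyclic ketone to a diene.

The single change between the two structures is the group on C2: an isopropoxy group, bound through its oxygen, in the isopropoxy member, and a propyl group, bound through carbon, in the propyl member. Every other atom of the two drawings is the same. Each reactant is a bridged bicyclic ketone: a six-membered carbon ring with one double bond, spanned across two opposite ring carbons by a single carbonyl carbon. The ring double bond joins C2 and C4, and C4 bears a trifluoromethyl group. C1 and C9 are the bridgeheads, and C5, double-bonded to O8, is the bridge between them. Two bonds break, C1-C5 and C9-C5, and no bond forms between atoms that were apart. C5 departs with O8, and C5-O8 becomes a triple bond. In the remaining ring, C2-C1 and C9-C4 rise to double bonds, and C4-C2 drops to a single bond. The varied group stands on C2, an atom that keeps all its neighbours. C2 is next to C1, one of the two atoms that part from C5. The products of each member are carbon monoxide and a conjugated cyclohexadiene, which carries the trifluoromethyl group on C4 and the varied group on C2.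

Gaps of 1.0 kcal/mol or less are left uncalled; each structure is the one optimised at B3LYP-D3(BJ)/def2-SVP, whatever the level of its energy; every barrier below is an electronic energy in the gas phase; a barrier means, for both members, the height above the reactant at its lowest located minimum. At M06-2X/def2-TZVP the calculation gives 34.4 kcal/mol for the isopropoxy member and 35.8 kcal/mol for the propyl member; the isopropoxy member's is the lower by 1.4 kcal/mol. At ωB97M-V/def2-TZVP one finds a barrier of 37.2 kcal/mol for the isopropoxy member and of 38.6 kcal/mol for the propyl member: the two lie 1.4 kcal/mol apart, and the isopropoxy member has the lower barrier. The barriers move by +2.8 kcal/mol for the isopropoxy member and by +2.8 kcal/mol for the propyl member between M06-2X/def2-TZVP and ωB97M-V/def2-TZVP; the gap, the propyl member's barrier less the isopropoxy member's, stays at +1.4 kcal/mol: no move, to the tenth. For the 320 pairs counted in this class, which 264 reactions make up, the same change of level moves a barrier by 2.4 kcal/mol in the median and a pair's gap by 0.2 kcal/mol, sizes without sign; eight of ten gaps move by 0.4 kcal/mol or less; of the 144 pairs whose gap is called at M06-2X/def2-TZVP, the order is kept at ωB97M-V/def2-TZVP by 123, turned round by none and too close to call for 21; this pair is among those counted. For a further pair of this class, the estimate of the gap at ωB97M-V/def2-TZVP is the gap at M06-2X/def2-TZVP, to within 0.4 kcal/mol in eight cases of ten; against a gap's 0.2 kcal/mol, a barrier's own median move is 2.4 kcal/mol: twice as much or more; these numbers leave aside how near either level comes to the truth. Here the gap moves by 0.0 kcal/mol and so lies within the 0.4 kcal/mol that eight of ten keep; the pair's order holds: the isopropoxy member has the lower barrier at M06-2X/def2-TZVP and at ωB97M-V/def2-TZVP.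

How often such an estimate holds was counted on some computed cases of the class; for further cases it may hold less often.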